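Frontier orbital energies open this case, and they belong to the reactants of `C[N-:1][N+:6]#[C:9]c1cccc(Cl)c1.C[N:2]=[CH2:8]>>C[N:1]1[N:6]=[C:9](c2cccc(Cl)c2)[N:2](C)[CH2:8]1`, in which partner A is `C[N-:1][N+:6]#[C:9]c1cccc(Cl)c1`, which bears N1, N6 and C9, and partner B is `[CH2:8]=[N:2]C`, which bears N2 and C8. For all the figures in this discussion, unless the sentence names something else, read every energy as electronic energy at B3LYP-D3(BJ)/def2-TZVP on geometries from B3LYP-D3(BJ)/def2-SVP in the gas phase and every barrier as measured from the complex of the two partners. In the calculation, partner A has the HOMO of partner A at -5.5 eV at B3LYP-D3(BJ)/def2-SVP and the LUMO of partner A at -1.4 eV at B3LYP-D3(BJ)/def2-SVP. Partner B has the HOMO of partner B at -6.9 eV at B3LYP-D3(BJ)/def2-SVP and the LUMO of partner B at -0.3 eV at B3LYP-D3(BJ)/def2-SVP. Paired across the two molecules, these orbitals leave a gap of 5.2 eV from the HOMO of partner A to the LUMO of partner B at B3LYP-D3(BJ)/def2-SVP and a gap of 5.4 eV from the HOMO of partner B to the LUMO of partner A at B3LYP-D3(BJ)/def2-SVP.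

The step drawn here, read from left to right, is a 1,3-dipolar cycloaddition of a nitrile imine to an imine.

In the drawing, C9 carries the chlorophenyl ring, N1 and N2 each carry a methyl group, and C8 is a methylene end. Two bonds form, C9-N2 and N1-C8, while N2-C8 drops to a single bond and C9-N6 drops from a triple to a double bond, so a ring closes. Several questions are open. Do the two new bonds develop at one pace? Where between the reactants and the product does the saddle point lie? Which partner gives up electrons, and what does bending each partner into shape cost?

Turning to the path, bond orders are Wiberg bond orders in the IAO basis and charges are IAO charges, at B3LYP-D3(BJ)/def2-SVP. The reacting atoms form a ring of five atoms in the optimised saddle-point structure, which has lengths of 2.16 Å for C9-N2 and 2.51 Å for N1-C8 at the transition state. The product end of the path has a C9-N2 distance of 1.41 Å at the product end of the path and an N1-C8 distance of 1.46 Å. The new bonds in the saddle-point structure appear as C9-N2 with a bond order of 0.25 at the transition state and N1-C8 with a bond order of 0.16. Of the bonds already in place, the same structure has C9-N6 with a bond order of 2.02 and N2-C8 with a bond order of 1.78. Measured along the reaction, the two forming bonds have made 19% of their change in bond order on average, and the saddle point is early. Along the path N1-C8 lags behind C9-N2, and the path runs in two stages through a single transition state, with no minimum between them.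

As for the flow of electrons, partner A has taken up 0.03 e of charge at the transition state, and partner B has given up 0.03 e of charge at the transition state. Bending comes next: the calculation gives 10.8 kcal/mol of electronic energy to distort partner A into its transition-state shape at B3LYP-D3(BJ)/def2-SVP in the gas phase. Partner B needs 1.4 kcal/mol of electronic energy to distort partner B into its transition-state shape at B3LYP-D3(BJ)/def2-SVP in the gas phase. Between the two bent structures stands an electronic interaction energy of -14.2 kcal/mol between the two distorted partners at the transition state at B3LYP-D3(BJ)/def2-SVP in the gas phase.

How high is the climb? The computed step has a 6.9 kcal/mol barrier in electronic energy above the complex of the two partners at B3LYP-D3(BJ)/def2-TZVP//B3LYP-D3(BJ)/def2-SVP in the gas phase. Where does the step end? The path closes with a reaction energy of -49.6 kcal/mol in electronic energy between the minima at the two ends of the path at B3LYP-D3(BJ)/def2-TZVP//B3LYP-D3(BJ)/def2-SVP in the gas phase. For steps of this kind the more reliable ωB97M-V/def2-TZVP puts the reaction energy about 12 kcal/mol lower than B3LYP-D3(BJ)/def2-TZVP does, which would make it about -62 kcal/mol for this step.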